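Which bonds have to be made and broken in `O=c1o[cH:7][cH:6][cH:4][cH:1]1.CN(C)C(=O)[C:8]#[CH:2]>>CN(C)C(=O)[C:8]1=[CH:2][C@H:1]2C(=O)O[C@@H:7]1[CH:6]=[CH:4]2`?

The step drawn here, read from left to right, is a Diels-Alder reaction of a 2-pyrone with an alkyne.

Two bonds form, C1-C2 and C7-C8, and no bond breaks. The remaining changes are changes of bond order.

What are the two molecules? `O=c1[cH:1][cH:4][cH:6][cH:7]o1` is a cyclic ester, a six-membered ring of five carbons and one oxygen. Its carbonyl carbon stands between the ring oxygen and C1, and the ring runs on from C1 through C4 and C6 to C7, which closes back onto the ring oxygen. `[CH:2]#[C:8]C(=O)N(C)C` is an alkyne with two ends: C2 and C8.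

What sits at the reacting atoms? C1 carries a hydrogen and the carbonyl carbon, and C7 carries a hydrogen and the ring oxygen. C2 carries a hydrogen, and C8 carries the dimethylamide group.

Which bond orders change as drawn? C1-C4 and C6-C7 each drop to a single bond, and C4-C6 rises to a double bond. C2-C8, a triple bond in the alkyne, is a double bond in the product.

What does the product look like? In `CN(C)C(=O)[C:8]1=[CH:2][C@@H:1]2[CH:4]=[CH:6][C@H:7]1OC2=O`, C1 and C7 are joined by three bridges of two atoms each: C2 with C8, C4 with C6, and the carbonyl carbon with the ring oxygen.

Barriers are told in electronic energy, at B3LYP-D3(BJ)/def2-SVP; the zero of every barrier is the separated molecules; no structure was relaxed in a solvent model: each such model acts on the gas-phase geometries as they are. This step's barrier is 14.8 kcal/mol in the gas phase and 16.8 kcal/mol in a conductor-like polarizable continuum model of acetonitrile, a shift of +2.0 kcal/mol with the change of medium. In the class as counted, 389 steps, the median shift of the barrier is +1.3 kcal/mol; eight of ten lie between +0.4 kcal/mol and +2.2 kcal/mol; this step is one of the counted; it lies within that span. For a further step that belongs to this class, its barrier in the gas phase plus 1.3 kcal/mol stands for the one in the conductor-like model of acetonitrile; the margin on that is 0.9 kcal/mol, the farthest that the span runs from its median; that margin is on the change of medium alone; at 0.9 kcal/mol the margin is over half of the median's 1.3 kcal/mol: the rule says which way the barrier shifts rather than how far. For the step at hand, 14.8 kcal/mol plus 1.3 kcal/mol gives 16.1 kcal/mol; in the conductor-like model of acetonitrile the calculation finds 16.8 kcal/mol, and that leaves 0.7 kcal/mol, inside the margin; without the 1.3 kcal/mol of the rule the gap is 2.0 kcal/mol.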